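The question is which bonds change in `C[N+:2]([BH-:3](C1CC1)C1CC1)=[CH2:9]>>C[N:2]([B:3](C1CC1)C1CC1)[CH3:9]`, and what barrier the calculation gives for this step. The reacting hydrogen H3 sits on boron B3, which also bears two cyclopropyl groups and is bonded to N2. Each of these groups is joined to B3 through one carbon of its three-membered ring. N2 bears a methyl group and is joined by a double bond to C9, a methylene end with two hydrogens of its own. The reactant `[CH2:9]=[N+:2](C)[BH-:3](C1CC1)C1CC1` is neutral overall and is drawn with two formal charges: plus on N2 and minus on B3. The step drawn here, read from left to right, is a hydride shift from boron to carbon in the Lewis adduct of a borane and an imine. The step starts from the Lewis adduct of the borane and the imine, and the B-N bond stays; the saddle point and the path are computed here for that adduct alone, in the gas phase. B3 and C9, the two atoms that exchange H3, are both bonded to N2 and have no bond to each other. B3-H3 breaks and the new bond H3-C9 forms, while C9-N2 drops to a single bond. In the product `C[N:2]([CH3:9])[B:3](C1CC1)C1CC1`, both formal charges are gone. C9 now bears three hydrogens and is a second methyl group on N2, and B3 bears the two cyclopropyl groups and N2. On geometries from B3LYP-D3(BJ)/def2-SVP throughout: electronic energies in the gas phase, with barriers from the reactant at its lowest located minimum. From B3LYP-D3(BJ)/def2-SVP to ωB97M-V/def2-TZVP this step's barrier goes from 28.7 kcal/mol to 28.4 kcal/mol: by -0.3 kcal/mol. In its class 108 steps are computed alike, median move -0.6 kcal/mol; the middle eight tenths reach from -1.8 kcal/mol to +0.3 kcal/mol: this step lies inside that span. In size the class's median move, -0.6 kcal/mol, stays under the allowance, so the allowance matters more; take the barrier at B3LYP-D3(BJ)/def2-SVP of a next step computed alike and add the median of its class; the barrier at ωB97M-V/def2-TZVP should lie within 1.2 kcal/mol of that: eight of ten or more of the counted steps lay inside. The bare distance between this step's two barriers is 0.3 kcal/mol; once the median is added the distance is 0.3 kcal/mol (the sum: 28.1 kcal/mol): within the allowance. The 108 steps counted include this step.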